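The fluoro member: `O=[C:9]1[CH2:1][CH2:5][C@@H:7]1F>>O=[C:9]=[CH2:1].F[CH:7]=[CH2:5]`

The tert-butyl member: `CC(C)(C)[C@H:7]1[CH2:5][CH2:1][C:9]1=O>>CC(C)(C)[CH:7]=[CH2:5].O=[C:9]=[CH2:1]`

Taken from left to right as drawn, each of the two reactions is a [2+2] cycloreversion of a cyclobutanone to a ketene and an alkene.

Same in both: the left-hand side is one molecule, a four-membered ring of C9, C1, C5 and C7, with C9 as the carbonyl carbon, and the right-hand side is two molecules. One of those two is the ketene, built from C9, C1 and the carbonyl oxygen; the other is an alkene, built from C7, C5 and whatever C7 carries. The ring bonds C1-C5 and C7-C9 are gone on the right-hand side. In their place the right-hand side has a double bond between C1 and C9 and a double bond between C5 and C7, and both of these pairs are singly bonded on the left-hand side. The one change between members is the group on C7: a fluorine atom in the fluoro member, a tert-butyl group in the tert-butyl member. That group stands directly on an atom whose bonds change, on both sides: on the left a ring carbon, on the right an alkene carbon. The ketene does not carry it.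

A reaction energy is, for both members, the difference between the separate, relaxed molecules of the two sides, left-hand side subtracted from right-hand side; which member has the lower, that is the more negative, reaction energy is said only for differences above 1.0 kcal/mol; structures are not part of the comparison: reactants and products are those of B3LYP-D3(BJ)/def2-SVP, and so are the harmonic frequencies; only the kind of energy changes; level and medium stay B3LYP-D3(BJ)/def2-SVP and the gas phase; in the free energies the temperature is 298.15 K and each molecule is an ideal gas at 1 atm; two product molecules have more free motion than the one reactant had, and only the free energy counts that gain of entropy.

Taken in electronic energy, the reaction energy is 23.5 kcal/mol in the fluoro member's case and 28.9 kcal/mol in the tert-butyl member's; the two differ by 5.4 kcal/mol, with the fluoro member the lower.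

In free energy the fluoro member shows a reaction energy of 7.0 kcal/mol, the tert-butyl member one of 12.1 kcal/mol: a difference of 5.1 kcal/mol, and the fluoro member lies lower.

Run the tert-butyl member's reaction forwards and the fluoro member's backwards, on paper: the energy of that exchange is the tert-butyl member's reaction energy less the fluoro member's.

The fluoro member's reaction energy shifts by -16.5 kcal/mol between electronic energy and free energy; the tert-butyl member's shifts by -16.8 kcal/mol; the difference reads +5.4 kcal/mol in electronic energy and +5.1 kcal/mol in free energy and so changes by 0.3 kcal/mol.

The count for this class covers 49 pairs built from 48 reactions: by size, reaction energies shift by 16.2 kcal/mol in the median and differences change by 0.4 kcal/mol; eight in ten differences change by no more than 0.7 kcal/mol; a lower member is named in electronic energy in 38 pairs; in free energy that member stays lower in 38, gives way in none, and the call is too close in none; the pairs counted for the class include this pair.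

Given a further pair from this class, no correction is applied: the difference in electronic energy is taken over in free energy, and eight times out of ten that misses by 0.7 kcal/mol or less; the ranking is kept in 38 of 38 ranked pairs; one reaction energy alone shifts by 16.2 kcal/mol in the median, at least double the 0.4 kcal/mol of a difference; agreement between the two settings is counted; the accuracy of the harmonic treatment is a separate matter.

This pair: a change of 0.3 kcal/mol in the difference, within the 0.7 kcal/mol that covers eight pairs in ten; and the fluoro member keeps the lower reaction energy from electronic energy to free energy.

How often such an estimate holds was counted on some computed cases of the class; for further cases it may hold less often.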